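`Br[C:7]#[N+:5][O-:3].C[C:6](c1ncco1)=[O:4]`

Two bonds have to be made, C7-O4 and O3-C6, in this reaction as drawn: `Br[C:7]#[N+:5][O-:3].C[C:6](c1ncco1)=[O:4]>>C[C@@:6]1(c2ncco2)[O:3][N:5]=[C:7](Br)[O:4]1`. As drawn, from left to right, this step is a 1,3-dipolar cycloaddition of a nitrile oxide to a carbonyl group.

The nitrile oxide `[O-:3][N+:5]#[C:7]Br` is a chain of four heavy atoms: a bromine on C7, C7 joined to N5 by a triple bond, and N5 joined to O3. The drawing puts a formal plus charge on N5 and a formal minus charge on O3. The ketone `C[C:6](=[O:4])c1ncco1` has C6 double-bonded to O4. C6 also carries a methyl group and an oxazole ring, attached through the ring carbon that lies between the ring nitrogen and the ring oxygen. The product `C[C@@:6]1(c2ncco2)[O:3][N:5]=[C:7](Br)[O:4]1` is one neutral molecule with a new five-membered ring, running C6, O3, N5, C7, O4 and back to C6, which holds two carbons, two oxygens and one nitrogen. No atom leaves, and no bond breaks outright. O4-C6 drops to a single bond, and C7-N5 is a double bond on the product side. C6 carries four different groups there: the methyl group, the oxazole ring, O3 and O4. It is drawn as a stereocentre with one configuration.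

All energies are electronic energies in the gas phase; reaction energies are differences between the separate, relaxed molecules of the two sides; the geometries come from B3LYP-D3(BJ)/def2-SVP and stay the same at both levels. From B3LYP-D3(BJ)/def2-SVP to B3LYP-D3(BJ)/def2-TZVP this step's reaction energy goes from -32.2 kcal/mol to -29.3 kcal/mol, a shift of +2.9 kcal/mol. For this class (73 counted steps), the same change of level shifts the reaction energy by +3.9 kcal/mol in the median, by +2.8 kcal/mol to +4.9 kcal/mol in eight of ten; this step, one of those counted, lies inside that span. With a further step of this class in hand, the reaction energy at B3LYP-D3(BJ)/def2-TZVP is estimated as the one at B3LYP-D3(BJ)/def2-SVP plus 3.9 kcal/mol, give or take 1.1 kcal/mol, as far as that span reaches from the median; the margin is on the shift between the two levels alone, not on how accurate either level is. This step by the rule: -32.2 kcal/mol plus 3.9 kcal/mol comes to -28.3 kcal/mol; at B3LYP-D3(BJ)/def2-TZVP the calculation gives -29.3 kcal/mol, a gap of 1.0 kcal/mol, inside the margin. On the same geometries the more reliable ωB97M-V/def2-TZVP gives this step a reaction energy of -41.5 kcal/mol.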